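Student: Which number is "the barrier" of this step, when one saddle point seems to carry so many?

Tutor: Let us take it patiently and look at the drawing before any energy: `C[N:5]=[N+:6]=[N-:4].O=[N+]([O-])c1ccc([N:9]=[C:8]=O)cc1>>C[n:5]1[n:6][n:4][n:9](-c2ccc([N+](=O)[O-])cc2)[c:8]1=O`. On the left, N5 carries a methyl group, and N6 stands between N5 and N4. In the second molecule, N9 carries a benzene ring with a nitro group on it, and C8 carries the oxygen. Two bonds form, N5-C8 and N4-N9, and a ring of five atoms closes. C8-N9 drops to a single bond, and so does N5-N6. The step drawn here, read from left to right, is a 1,3-dipolar cycloaddition of an organic azide to an isocyanate.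

So three questions are open. How high is the saddle point above the two molecules? How does that height move with the kind of energy? How does it move with the level of theory?

Start with the convention. Unless something else is named, barriers are counted from the separated molecules and given in electronic energy, in the gas phase, at ωB97M-V/def2-TZVP//B3LYP-D3(BJ)/def2-SVP. On that footing the step has a barrier of 18.3 kcal/mol in electronic energy above the separated molecules at ωB97M-V/def2-TZVP//B3LYP-D3(BJ)/def2-SVP in the gas phase.

Now go through the kinds of energy, one at a time. Zero-point energy is the vibrational energy that a molecule keeps even in its lowest vibrational state. With that term included, the step has a barrier of 19.4 kcal/mol in electronic energy with zero-point energy above the separated molecules at ωB97M-V/def2-TZVP//B3LYP-D3(BJ)/def2-SVP in the gas phase. The same comparison can be made on the geometry's own level: at B3LYP-D3(BJ)/def2-SVP in the gas phase, electronic energy with zero-point energy in place of electronic energy raises the barrier, counted from the separated molecules, by 1.1 kcal/mol.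

Enthalpy comes next, with a barrier of 18.8 kcal/mol in enthalpy above the separated molecules at ωB97M-V/def2-TZVP//B3LYP-D3(BJ)/def2-SVP in the gas phase. Its companion comparison runs like this: at B3LYP-D3(BJ)/def2-SVP in the gas phase, enthalpy in place of electronic energy moves the barrier, counted from the separated molecules, by 0.5 kcal/mol: the two values count as about the same.

The next kind brings a barrier of 32.1 kcal/mol in free energy (harmonic, 1 atm) above the separated molecules at ωB97M-V/def2-TZVP//B3LYP-D3(BJ)/def2-SVP in the gas phase. Beside it stands this comparison: at B3LYP-D3(BJ)/def2-SVP in the gas phase, free energy (harmonic, 1 atm) in place of electronic energy raises the barrier, counted from the separated molecules, by 13.8 kcal/mol.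

A second treatment of the low modes gives a barrier of 32.7 kcal/mol in free energy (low modes after Grimme, 1 atm) above the separated molecules at ωB97M-V/def2-TZVP//B3LYP-D3(BJ)/def2-SVP in the gas phase.

Changing the standard state gives a barrier of 30.2 kcal/mol in free energy (harmonic, 1 M) above the separated molecules at ωB97M-V/def2-TZVP//B3LYP-D3(BJ)/def2-SVP in the gas phase. The same change on the second treatment gives a barrier of 30.8 kcal/mol in free energy (low modes after Grimme, 1 M) above the separated molecules at ωB97M-V/def2-TZVP//B3LYP-D3(BJ)/def2-SVP in the gas phase.

Now keep the structures and vary the level. On the geometries optimised at B3LYP-D3(BJ)/def2-SVP, the saddle point's and those of the minima on both sides, the barrier in electronic energy above the separated molecules in the gas phase comes to 14.8 kcal/mol at B3LYP-D3(BJ)/def2-SVP, 15.7 kcal/mol at B3LYP-D3(BJ)/6-31G(d), 20.4 kcal/mol at M06-2X/def2-TZVP, 18.0 kcal/mol at PBE0-D3(BJ)/def2-TZVP and 18.3 kcal/mol at ωB97M-V/def2-TZVP.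

Each of these can be held against the level of the geometries. To begin, in electronic energy in the gas phase, the change from B3LYP-D3(BJ)/def2-SVP to B3LYP-D3(BJ)/6-31G(d)//B3LYP-D3(BJ)/def2-SVP moves the barrier, counted from the separated molecules, by 0.9 kcal/mol: the two values count as about the same. Next, in electronic energy in the gas phase, the change from B3LYP-D3(BJ)/def2-SVP to PBE0-D3(BJ)/def2-TZVP//B3LYP-D3(BJ)/def2-SVP raises the barrier, counted from the separated molecules, by 3.2 kcal/mol. Then, in electronic energy in the gas phase, the change from B3LYP-D3(BJ)/def2-SVP to M06-2X/def2-TZVP//B3LYP-D3(BJ)/def2-SVP raises the barrier, counted from the separated molecules, by 5.6 kcal/mol.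

Where does the step lead? The geometry's level finds a reaction energy of -25.1 kcal/mol in electronic energy between the minima at the two ends of the path at B3LYP-D3(BJ)/def2-SVP in the gas phase. The path ends with a reaction energy of -29.0 kcal/mol in electronic energy between the minima at the two ends of the path at ωB97M-V/def2-TZVP//B3LYP-D3(BJ)/def2-SVP in the gas phase.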